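`C/[C:2](=[N:6]\c1cc(F)cc(F)c1)[O:1][c:4]1ccccc1`

Bonds to make and break: C4-N6 and C4-O1, in `C/[C:2](=[N:6]\c1cc(F)cc(F)c1)[O:1][c:4]1ccccc1>>C[C:2]([N:6](c1cc(F)cc(F)c1)[c:4]1ccccc1)=[O:1]`. The step drawn here, read from left to right, is a Chapman rearrangement. Start with the left-hand molecule. It is an imidate: C2 carries a methyl group, a single bond to O1 and a double bond to N6. O1 is also bonded to C4, the ipso carbon of an unsubstituted phenyl ring, whose other five ring carbons each bear a hydrogen. N6 carries a second aryl ring, a phenyl ring with one fluorine on each of the two carbons meta to the carbon bonded to N6. The right-hand molecule is an amide: C2 has a double bond to O1 and a single bond to N6, and N6 bears both aryl rings and no hydrogen. O1 ends up with C2 as its one neighbour. In the step, C4 passes from O1 to N6: C4-O1 breaks and C4-N6 forms. O1-C2 rises to a double bond, and C2-N6 drops to a single bond. The two sides are isomers, a single neutral molecule on each, with no formal charge on any atom.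

Barriers are heights above the reactant at its lowest located minimum; every barrier here is an electronic energy at B3LYP-D3(BJ)/def2-SVP; the structures are the gas-phase ones throughout, and a solvent model is laid on them in single-point calculations. For this step the calculation gives a barrier of 42.5 kcal/mol in the gas phase and of 41.4 kcal/mol in a conductor-like polarizable continuum model of acetonitrile: a change of -1.1 kcal/mol. Across the 151 steps counted in this class, the same change of medium shifts the barrier by -2.1 kcal/mol in the median, and by -3.5 kcal/mol to -1.1 kcal/mol in eight of ten; this step is one of the counted; it lies at the upper edge of that span. For a further step that belongs to this class, take 2.1 kcal/mol off the value in the gas phase, and the result estimates that step's barrier in the conductor-like model of acetonitrile; that estimate has a margin of 1.4 kcal/mol, the span's greatest distance from the median; the margin tells how well the one medium's barrier can stand in for the other's, nothing on the continuum model's accuracy; the margin of this class is larger than half of its median shift (1.4 kcal/mol against 2.1 kcal/mol): in eight of ten counted steps the barrier shifts the same way, by -3.5 kcal/mol at one end and -1.1 kcal/mol at the other. Carried out on this step, the rule gives 42.5 kcal/mol less 2.1 kcal/mol, that is 40.4 kcal/mol, and the calculation in the conductor-like model of acetonitrile has 41.4 kcal/mol; the gap, 1.0 kcal/mol, lies inside the margin; with nothing taken off the gap would be 1.1 kcal/mol.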